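You asked what this molecule does at its saturated ring, so let us walk along it: `C(#Cc1c(-c2ccccc2)sc2ccccc12)C[O:3][C@H:1]1[O:2][C@@H:5]([CH3:9])[C@H:7]([OH:6])[CH2:4][CH2:8]1`. The origin of the energies and coordinates is the neural network potential OrbMol v2.

Start at the far end, at the benzothiophene, where a benzene ring is fused to a thiophene ring. The carbon beside the sulfur carries a phenyl group, and the next carbon of the thiophene ring carries an alkyne. Follow the triple bond away from the ring system and you reach a methylene group, which is bonded to O3. O3 then leads to C1, the first atom of the ring we care about.

The step is a tetrahydropyran ring passing out of its chair. Every bond stays in place, and the atoms C5-C7-C4-C8-C1-O2 only fold about the bonds of the ring. Go round it. C1 holds both O2 and O3, with the whole alkyne arm hanging from O3. O2 links C1 to C5, and C5 carries the methyl group C9. Beside it, C7 carries the hydroxyl group O6. C4 and C8 are plain methylene groups that join C7 back to C1.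

The drawing fixes the configuration at C1, C5 and C7, yet it leaves the fold of the ring open. Where do C9, O6 and O3 point at the start? What shape does the ring reach? How much does the passage cost?

The chair is the one in which C9 on C5 is equatorial, O6 on C7 is equatorial and O3 on C1 is equatorial. The potential mimics ωB97M-V/def2-TZVPD. A chair lies at the start and a twist-boat at the end. In the chair the total pucker of the ring is 0.57 Å, at the transition state 0.54 Å, in the twist-boat 0.71 Å.

Numbers mean gas-phase electronic energy, counted from the starting form, unless noted. The ring makes a climb of 6.6 kcal/mol in electronic energy to the saddle point, and the same passage carries a free energy barrier of 6.8 kcal/mol at 298 K (low modes treated after Grimme). The barrier comes from one starting conformer. The step ends 3.2 kcal/mol above its start in electronic energy. From there the ring faces a return barrier of 3.4 kcal/mol in electronic energy. In free energy at 298 K the end lies at 3.6 kcal/mol against the start. The inverted chair lies beyond this step and was left out.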